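How high is the barrier of `COC(OC)[C@@H:6]([CH2:2][CH:9]=[CH2:8])[CH:4]=[CH2:7]>>COC(OC)/[CH:6]=[CH:4]/[CH2:7][CH2:8][CH:9]=[CH2:2]`, and is it one number or several?

The ring of atoms in which the bonds change has six members at the saddle point, C8, C9, C2, C6, C4 and C7 taken round the ring, and the calculation gives it the shape of a chair. To see where those six come from, read the reactant as a chain. C6 is the stereocentre: it carries a hydrogen, the dimethoxymethyl group, a vinyl arm through C4 and an allyl arm through C2. Walk out along the arms and you pass C2 and C9 on one side, ending at the methylene end C8, and C4 on the other, ending at the methylene end C7. That makes a six-carbon chain with a double bond at each end and two single-bonded carbons, C2 and C6, in its middle.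

Now look at the product. There C7 and C8 are neighbouring methylene groups, so C8-C7 forms. C2 has become a methylene end with no bond to C6, so C2-C6 breaks. Each double bond has moved one place along its arm: C9-C2 rises to a double bond and C8-C9 drops to a single bond on one side, while C6-C4 rises to a double bond and C4-C7 drops to a single bond on the other. So one bond forms and one breaks. The step is a rearrangement: every atom of the reactant stands in the product. The dimethoxymethyl group stays on C6, outside the six reacting atoms; in the product it stands on a double-bonded carbon, and C6 has stopped being a stereocentre. How high the saddle point lies is a matter for the calculation.

Energies are electronic, at B3LYP-D3(BJ)/def2-SVP; the barrier is counted from the minimum at the reactant end of the path; each number in a solvent rests on single points at the gas-phase geometries and is set against the gas phase; 0.5 kcal/mol or less counts as about the same. For this saddle point the calculation finds a barrier of 31.8 kcal/mol in the gas phase. In acetonitrile the conductor-like model raises the barrier by 0.6 kcal/mol and SMD raises it by 0.3 kcal/mol: the second counts as about the same as in the gas phase. In toluene the conductor-like model raises the barrier by 0.4 kcal/mol and SMD lowers it by 0.1 kcal/mol: both count as about the same as in the gas phase. Acetonitrile and toluene leave the barrier about where the other does, 0.2 kcal/mol apart, both in the conductor-like model. The charges are IAO charges. The labelled atoms are the six carbons C2, C4, C6, C7, C8 and C9 of the chain as drawn, and the bonds that change at them are C8-C7, which forms, C2-C6, which breaks, C9-C2 and C6-C4, which rise to double bonds, and C8-C9 and C4-C7, which drop to single bonds. The labelled atoms bear about as much charge, whatever its sign, at the transition state as at the reactant end of the path. Take 100 steps computed alike whose labelled atoms bear about as much charge, signs aside, at the transition state: acetonitrile in the conductor-like model lowers the barrier in 51 of them, leaves it about the same in 33 and raises it in 16; this step is among the 16 with the higher barrier; in SMD acetonitrile leaves this step's barrier about the same.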